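The question: how high is the barrier of this step at each of four levels of theory, all resting on the same optimised geometries, and what does each change of level do to it?

The reaction as drawn is `CC/[CH:8]=[N+:3](/C)[O-:7].C[C:9]#[C:6]C=O>>CC[C@@H:8]1[N:3](C)[O:7][C:6](C=O)=[C:9]1C`. In the first molecule, C8 carries an ethyl group and one hydrogen and is double-bonded to N3. N3 carries a methyl group and a formal positive charge, and O7, bonded to N3, carries a formal negative charge. In the second molecule, C9 bears a methyl group, C6 bears an aldehyde group, and the two are joined by a triple bond. Two bonds form: C8-C9 and O7-C6. C8-N3 drops to a single bond, and C9-C6 is drawn as a double bond in the product. The product holds a five-membered ring of C8, N3, O7, C6 and C9, with the ethyl group on C8. The step drawn here, read from left to right, is a 1,3-dipolar cycloaddition of a nitrone to an alkyne.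

At the saddle point the reacting atoms form a ring of five atoms. The saddle point and the minima on both sides were optimised at B3LYP-D3(BJ)/def2-SVP, and every other level is a single point on those geometries. What does each change of level do to the barrier, and how high does the barrier then stand?

What follows is electronic energy at B3LYP-D3(BJ)/def2-SVP in the gas phase, with each barrier counted from the separated molecules, wherever nothing else is named. Take first the level that keeps the basis set of the geometry's own level. In electronic energy in the gas phase, the change from B3LYP-D3(BJ)/def2-SVP to B3LYP/def2-SVP//B3LYP-D3(BJ)/def2-SVP raises the barrier, counted from the separated molecules, by 8.0 kcal/mol. Two further levels share one basis set and differ in the functional. For the first of these, in electronic energy in the gas phase, the change from B3LYP-D3(BJ)/def2-SVP to M06-2X/6-311+G(d,p)//B3LYP-D3(BJ)/def2-SVP raises the barrier, counted from the separated molecules, by 5.5 kcal/mol. For the second, in electronic energy in the gas phase, the change from B3LYP-D3(BJ)/def2-SVP to ωB97X-D/6-311+G(d,p)//B3LYP-D3(BJ)/def2-SVP raises the barrier, counted from the separated molecules, by 5.4 kcal/mol.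

Now the barriers themselves, in the same order, starting from the geometry's own level. That level assigns the step a barrier of 7.0 kcal/mol in electronic energy above the separated molecules at B3LYP-D3(BJ)/def2-SVP in the gas phase. The level with the shared basis set assigns it a barrier of 15.0 kcal/mol in electronic energy above the separated molecules at B3LYP/def2-SVP//B3LYP-D3(BJ)/def2-SVP in the gas phase. The next single point yields a barrier of 12.5 kcal/mol in electronic energy above the separated molecules at M06-2X/6-311+G(d,p)//B3LYP-D3(BJ)/def2-SVP in the gas phase. The remaining one yields a barrier of 12.4 kcal/mol in electronic energy above the separated molecules at ωB97X-D/6-311+G(d,p)//B3LYP-D3(BJ)/def2-SVP in the gas phase.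

What remains is the energy between the two ends of the step, taken level by level in that order. The geometry's own level has a reaction energy that comes to -50.0 kcal/mol in electronic energy between the separate, relaxed molecules of the two sides at B3LYP-D3(BJ)/def2-SVP in the gas phase. The calculation continues with a reaction energy that comes to -41.6 kcal/mol in electronic energy between the separate, relaxed molecules of the two sides at B3LYP/def2-SVP//B3LYP-D3(BJ)/def2-SVP in the gas phase. The third level has a reaction energy that comes to -48.7 kcal/mol in electronic energy between the separate, relaxed molecules of the two sides at M06-2X/6-311+G(d,p)//B3LYP-D3(BJ)/def2-SVP in the gas phase. The fourth has a reaction energy that comes to -48.4 kcal/mol in electronic energy between the separate, relaxed molecules of the two sides at ωB97X-D/6-311+G(d,p)//B3LYP-D3(BJ)/def2-SVP in the gas phase.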